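On seeing `C[C:1]([O:5][CH2:7][C:4](c1cccc([N+](=O)[O-])c1)=[CH2:6])=[S:3]>>C[C:1](=[O:5])[S:3][CH2:6][C:4](c1cccc([N+](=O)[O-])c1)=[CH2:7]`, the forecaster thought of the driving force. The step drawn here, read from left to right, is a concerted [3,3] rearrangement of an O-allylic thiono compound to the S-allylic thiolo compound.

The drawing fixes what has to change. C1 carries a methyl group, is double-bonded to S3 and is single-bonded to O5. O5 is joined to the methylene carbon C7, and C7 to C4, which bears an aryl ring with a nitro group in the meta position. C4 is double-bonded to the methylene end C6. Counting round from C1 through O5, C7, C4 and C6 to S3 gives a ring of six reacting atoms. S3-C6 forms and O5-C7 breaks. In the same step C1-O5 rises to a double bond and S3-C1 drops to a single bond, while C7-C4 rises to a double bond and C4-C6 drops to a single bond. In the product S3 sits on C6, and C7 is the methylene end of the carbon-carbon double bond. Reactant and product are isomers, and the drawing leaves the aryl ring and the methyl group untouched.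

The forecaster reasoned that a carbon-oxygen double bond plus a carbon-sulfur single bond should be considerably more stable than a carbon-sulfur double bond plus a carbon-oxygen single bond. It concluded that the step should be clearly exothermic. The forecaster argued that this would push the transition state toward the reactant side, and that the saddle point should be early. The forecaster expected the aryl group on C4 to conjugate with the developing allylic system and to lower the barrier slightly. It judged the remote nitro group to be mostly a spectator. The forecaster thought sulfur large and polarizable. It reasoned that the forming bond to C6 could be long while already providing useful bonding. It expected the breaking bond to O5 to lengthen only moderately, and it expected the sulfur-carbon distance to be noticeably longer because of the size of sulfur.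

The energies need a convention. Barriers are counted from the minimum at the reactant end of the path; unless something else is named they are given in electronic energy, in the gas phase, at ωB97M-V/def2-TZVP//B3LYP-D3(BJ)/def2-SVP. The surrounding medium enters as a shift on the barrier, and two continuum models can be set side by side. Going from the gas phase to the SMD (solvation model based on density) continuum model of acetonitrile at B3LYP-D3(BJ)/def2-SVP, in electronic energy, lowers the barrier, counted from the reactant at its lowest located minimum, by 2.0 kcal/mol, and going from the gas phase to the SMD (solvation model based on density) continuum model of toluene at B3LYP-D3(BJ)/def2-SVP, in electronic energy, moves the barrier, counted from the reactant at its lowest located minimum, by 0.9 kcal/mol, which counts as about the same. The height itself comes from five functionals. Keeping the structures of the saddle point and of the minima on both sides as B3LYP-D3(BJ)/def2-SVP gave them, the barrier in electronic energy above the minimum at the reactant end of the path in the gas phase is 28.7 kcal/mol at B3LYP-D3(BJ)/def2-SVP, 33.3 kcal/mol at M06-2X/def2-TZVP, 31.5 kcal/mol at PBE0-D3(BJ)/def2-SVP, 34.6 kcal/mol at ωB97X-D/def2-SVP and 32.3 kcal/mol at ωB97M-V/def2-TZVP. The blind forecast of 26.0 kcal/mol for the barrier in electronic energy above the minimum at the reactant end of the path at ωB97M-V/def2-TZVP//B3LYP-D3(BJ)/def2-SVP in the gas phase lies 6.3 kcal/mol under the calculated value. The step carries a reaction energy in electronic energy between the minima at the two ends of the path at ωB97M-V/def2-TZVP//B3LYP-D3(BJ)/def2-SVP in the gas phase that comes to -13.7 kcal/mol.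

The geometry of the saddle point comes next. On the forming side the path closes with S3-C6 at 1.84 Å at the product end of the path, and the saddle point shows S3-C6 at 2.57 Å at the transition state. The forecast of 2.55 Å for S3-C6 is 0.02 Å shorter than the calculated value and counts as a hit. On the breaking side the path opens with O5-C7 at 1.44 Å at the reactant end of the path, and the saddle point shows O5-C7 at 1.88 Å at the transition state. The forecast of 2.05 Å for O5-C7 is 0.17 Å longer than the calculated value.

The remaining question is how far the bonds have come. By bond order is meant the Wiberg bond order in the IAO basis, by charge the IAO charge, at B3LYP-D3(BJ)/def2-SVP. For the charges at the two heteroatoms, compare O5 with a charge of -0.30 e at the reactant end of the path with O5 with a charge of -0.40 e at the transition state. The sulfur side has S3 with a charge of -0.17 e at the reactant end of the path beside S3 with a charge of -0.14 e at the transition state. Around C1 the saddle point has a bond order of 1.41 for C1-O5 and a bond order of 1.44 for S3-C1. The carbon chain has a bond order of 1.31 for C7-C4 and a bond order of 1.52 for C4-C6. The two bonds named in the drawing stand with a bond order of 0.30 for S3-C6 and a bond order of 0.44 for O5-C7. S3-C6 stands at 30% of its change in bond order, and O5-C7 stands at 50% of its change in bond order. The two forming and breaking bonds have made 40% of their change in bond order on average. The blind forecast that the transition state would be early does not hold: the saddle point is central.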